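The ring in which the bonds change holds five reacting atoms at the saddle point of `C/[N:8]=[N+:7](\C)[N-:1]c1c(F)c(F)c(F)c(F)c1F.FC(F)(F)[C:2]#[CH:9]>>C[N:8]1[N:7](C)[N:1](c2c(F)c(F)c(F)c(F)c2F)[CH:9]=[C:2]1C(F)(F)F`: N1, N7 and N8 of the nitrogen chain and C2 and C9 of the alkyne. Read around that ring, the sequence runs from N8 through N7 to N1, on to C9, then to C2 and back to N8. N8 carries a methyl group and is drawn with a double bond to N7. N7 carries the second methyl group and a formal positive charge. N1 carries a formal negative charge and the pentafluorophenyl ring, and a single bond joins it to N7. The chain therefore has two ends, N8 and N1, each able to take a new bond. The other reactant is a terminal alkyne: C2 bears the trifluoromethyl group, C9 bears the one hydrogen, and a triple bond joins them. The two ends of the alkyne differ, and so do the two ends of the chain, so the reactants can join in two orientations. The product as drawn settles which one: N8, the methyl end, is bonded to C2, and N1, the aryl end, is bonded to C9. Two bonds form, N8-C2 and N1-C9. N8-N7 drops to a single bond, and C2-C9 drops to a double bond. N7-N1 is drawn single on both sides. Each nitrogen of the product carries three single bonds: N8 to its methyl group, N7 and C2; N7 to its methyl group, N8 and N1; N1 to the aryl ring, N7 and C9. The product is drawn with no formal charges, and its five-membered ring holds one double bond, C2-C9. These changes belong to one step, and one saddle point connects the reactants with the product.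

Each number in a solvent rests on single points at the gas-phase geometries, in electronic energy at B3LYP-D3(BJ)/def2-SVP, and is set against the gas phase; the barrier is counted from the complex of the two partners; up to 0.5 kcal/mol counts as about the same. The calculation finds a barrier of 15.6 kcal/mol in the gas phase for this step. In acetonitrile the conductor-like model raises the barrier by 0.6 kcal/mol and SMD raises it by 0.4 kcal/mol: the second counts as about the same as in the gas phase. In toluene the conductor-like model raises the barrier by 0.4 kcal/mol and SMD lowers it by 0.3 kcal/mol: both count as about the same as in the gas phase. Between the two solvents in the conductor-like model the barrier differs by 0.2 kcal/mol, which counts as about the same. By charge is meant the IAO charge. The labelled atoms are N1, N7 and N8 of the nitrogen chain and C2 and C9 of the alkyne, and at them N8-C2 and N1-C9 form, N8-N7 drops to a single bond and C2-C9 drops to a double bond. The labelled atoms bear 0.24 e less charge, whatever its sign, at the transition state than at the reactant end of the path. In every 100 steps computed alike whose labelled atoms bear over 0.10 e less charge, signs aside, at the transition state, acetonitrile in the conductor-like model lowers the barrier in 31, raises it in 33 and leaves it about the same in 36: this step belongs to the 33 with the higher barrier; in SMD acetonitrile leaves this step's barrier about the same.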